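`C[N+:5](=[CH2:8])[CH2-:7].CO[C:4](C)=[CH2:1]>>CO[C@@:4]1(C)[CH2:7][N:5](C)[CH2:8][CH2:1]1`

`CC(=O)/[CH:8]=[N+:5](\C)[CH2-:7].CO[C:4](C)=[CH2:1]>>CO[C@:4]1(C)[CH2:7][N:5](C)[C@H:8](C(C)=O)[CH2:1]1`

Taken from left to right as drawn, each of the two reactions is a 1,3-dipolar cycloaddition of an azomethine ylide to an alkene.

The hydrogen member and the acetyl member start from the same alkene: C1 is its methylene end, and C4 carries a methoxy group and a methyl group. Beside it on the left-hand side of each reaction stands an azomethine ylide built on the chain C7-N5-C8, with a methyl group and a positive charge on N5, a negative charge on C7, and a double bond between N5 and C8. On the right-hand side of each reaction stands one molecule, a five-membered ring of C1, C4, C7, N5 and C8 that carries no formal charges. Two bonds are new there: C8-C1 and C7-C4. C1-C4 drops to a single bond, and so does C8-N5.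

The one group that is changed sits on C8, an atom whose bonds change. The hydrogen member has a hydrogen in that place. The acetyl member has an acetyl group there, directly on C8 on both sides: on the left-hand side at the end of the double bond to N5, on the right-hand side on a ring carbon bonded to N5 and C1. Its carbonyl carbon and oxygen stay outside the ring.

Gas phase and electronic energy are common to the four reaction energies; structures are not part of the comparison: reactants and products are those optimised at B3LYP-D3(BJ)/def2-SVP for both levels; one definition serves both members: right-hand side less left-hand side, taken between the separate, relaxed molecules of the two sides; lower means more negative or less positive, and a lower member is named only where the two differ by more than 1.0 kcal/mol.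

The hydrogen member has a reaction energy of -62.7 kcal/mol at B3LYP-D3(BJ)/def2-SVP, the acetyl member one of -48.7 kcal/mol, so that the hydrogen member lies 14.0 kcal/mol lower.

The hydrogen member's reaction energy at ωB97M-V/def2-TZVP amounts to -67.7 kcal/mol, the acetyl member's to -55.6 kcal/mol; the difference comes to 12.1 kcal/mol, and the lower value belongs to the hydrogen member.

The acetyl member's reaction energy less the hydrogen member's equals the energy of an exchange on paper, in which the acetyl member's reaction runs forwards and the hydrogen member's backwards.

Putting ωB97M-V/def2-TZVP in place of B3LYP-D3(BJ)/def2-SVP shifts the hydrogen member's reaction energy by -5.0 kcal/mol and the acetyl member's by -6.9 kcal/mol: the difference goes from +14.0 kcal/mol to +12.1 kcal/mol, a change of 1.9 kcal/mol.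

For 603 counted pairs from 487 reactions of the class, the median shift of a reaction energy is 6.5 kcal/mol in size, the median change of a difference 0.8 kcal/mol; eight in ten differences change by 1.4 kcal/mol or less; a lower member is named at B3LYP-D3(BJ)/def2-SVP in 488 pairs; at ωB97M-V/def2-TZVP that member stays lower in 442, gives way in 2, and the call is too close in 44; this pair was itself counted for the class.

Given a further pair from this class, estimate the difference at ωB97M-V/def2-TZVP by the one at B3LYP-D3(BJ)/def2-SVP; eight times out of ten the two lie within 1.4 kcal/mol; of the 488 ranked pairs the ranking survives in 442; for a single reaction energy the median shift is 6.5 kcal/mol: at least twice a difference's 0.8 kcal/mol; the accuracy of either level is not what these counts test.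

Held against that rule, this pair's difference changes by 1.9 kcal/mol, outside the rule's 1.4 kcal/mol; the ranking is the same both times: the hydrogen member lies lower at B3LYP-D3(BJ)/def2-SVP and at ωB97M-V/def2-TZVP.

How often such an estimate holds was counted on some computed cases of the class; for further cases it may hold less often.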